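The first reactant, `O=C(C(F)(F)F)[C:9]#[N+:6][S-:7]`, holds a chain of three atoms, C9, N6 and S7. C9 is triple-bonded to N6, N6 bears the formal positive charge, and the terminal S7 bears the formal negative charge. Next to C9 sits a carbonyl group, whose carbon bears a trifluoromethyl group. The second reactant, `C[CH:1]=[O:4]`, has a carbon-oxygen double bond, C1 to O4, and C1 bears a methyl group and a hydrogen atom. O4 is terminal, bonded to C1 alone.

As drawn, the whole reaction is `O=C(C(F)(F)F)[C:9]#[N+:6][S-:7].C[CH:1]=[O:4]>>C[C@H:1]1[S:7][N:6]=[C:9](C(=O)C(F)(F)F)[O:4]1`. As drawn, from left to right, this step is a 1,3-dipolar cycloaddition of a nitrile sulfide to a carbonyl group. Two bonds form, C9-O4 and S7-C1. Each joins an end of the chain to one atom of the second reactant. C9-N6 is drawn triple on the left and double on the right, and O4-C1 drops to a single bond. The product, `C[C@@H:1]1[O:4][C:9](C(=O)C(F)(F)F)=[N:6][S:7]1`, holds a five-membered ring. Its members, in sequence, are C1, S7, N6, C9 and O4. The methyl group remains on C1, and the carbonyl group with its trifluoromethyl group remains on C9. In that ring S7 is bonded to N6 and C1, and O4 to C9 and C1.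

What follows is electronic energy at B3LYP-D3(BJ)/def2-SVP in the gas phase wherever nothing else is named, with each barrier counted from the complex of the two partners. The bond orders are of Wiberg's kind, in the IAO basis. Along the path the bonds change in one stage. The path can now be followed from the reactant end, with C9, O4, S7 and C1 as the atoms to watch.

Where does the transition state lie? The transition state lies at 45% of the stretch of the path in which the bonds change. How high is the barrier there? The calculation gives a barrier in electronic energy above the complex of the two partners at B3LYP-D3(BJ)/def2-SVP in the gas phase that comes to 12.1 kcal/mol. Beside it stands a barrier in electronic energy above the complex of the two partners at ωB97M-V/def2-TZVP//B3LYP-D3(BJ)/def2-SVP in the gas phase that comes to 12.7 kcal/mol. How far have the two forming bonds changed at the transition state? The two forming bonds have made 32% of their change in bond order at the transition state, on average: by that measure (under 40% early, over 60% late) it is early; where it lies on the way, in per cent of the stretch, is another measure.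

Attention now turns to the two bond lengths C9-O4 and S7-C1. For these two bonds, 50% into the stretch of the path in which the bonds change, the electronic energy at B3LYP-D3(BJ)/def2-SVP in the gas phase stands at 11.8 kcal/mol above the complex of the two partners; C9-O4 is 1.85 Å long (bond order 0.41), S7-C1 is 2.62 Å long (0.35). C1 and S7 are the atoms to look at next, with C9 and O4. 99% into that stretch the energy stands at -18.7 kcal/mol; C9-O4 is 1.38 Å long (bond order 1.01), S7-C1 is 2.08 Å long (0.86). At 99% of that stretch the path is not yet at its end: the energy there lies 5.2 kcal/mol above the minimum at the product end of the path. The step has a reaction energy of -23.9 kcal/mol in electronic energy between the minima at the two ends of the path at B3LYP-D3(BJ)/def2-SVP in the gas phase. On the same geometries the more reliable ωB97M-V/def2-TZVP gives this step a reaction energy of -35.7 kcal/mol.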